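Let us stay for a moment at the reactant end of the path and put the whole step on the board: `CC(=O)Oc1cnc[c:8]([N:1]=[N+:9]=[N-:3])[n:6]1>>CC(=O)Oc1cnc[c:8]2[n:1][n:9][n:3][n:6]12`. We take the left-hand structure slowly. It has a six-membered ring made of four carbons and two nitrogens. Two of those carbons carry substituents. One holds an acetate ester group through its oxygen, and the other, C8, holds the azide chain. That chain runs from C8 through N1 and N9 to N3, and it is drawn with a formal plus charge on N9 and a formal minus charge on N3. N6 is the ring nitrogen joined to C8, and on its other side it is joined to the carbon that bears the ester group.

Now we look at the right-hand structure. There N3 is bonded to N6. Walking around the new ring from C8, we meet N1, N9, N3 and N6, and then C8 again. The product has a five-membered ring of four nitrogens and one carbon, fused to the six-membered ring, and the formal charges are gone. As drawn, one bond forms, N6-N3, and no bond breaks. The ester group, the other ring nitrogen and the two ring carbons with hydrogen on them keep their drawn connections.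

The step drawn here, read from left to right, is an azide-tetrazole ring closure.

We need our conventions on the board as well. For the numbers we use the setting, unless another is named: electronic energy, B3LYP-D3(BJ)/def2-SVP, the gas phase, with a barrier measured from the minimum at the reactant end of the path. Bond orders are Wiberg bond orders in the IAO basis and charges are IAO charges. Along the path the bonds change in one stage.

We now keep our eyes on N6 and N3, the two atoms that the new bond joins. 2% into the stretch of the path in which the bonds change, the electronic energy at B3LYP-D3(BJ)/def2-SVP in the gas phase stands at 15.9 kcal/mol above the minimum at the reactant end of the path; N6-N3 is 2.41 Å long (bond order 0.09).

Where does the transition state lie? The transition state lies at 54% of the stretch of the path in which the bonds change.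

How far has the bond change come at that saddle point? Judged by how far the bond change has come at the transition state, 42% (under 40% early, over 60% late), the transition state is central; the per cent of the stretch says where it lies on the way, which is another measure.

How high is the climb to it? The calculation gives a 23.9 kcal/mol barrier above the minimum at the reactant end of the path, in electronic energy at B3LYP-D3(BJ)/def2-SVP in the gas phase, and right beside it stands a 22.8 kcal/mol barrier above the minimum at the reactant end of the path, in electronic energy at ωB97M-V/def2-TZVP//B3LYP-D3(BJ)/def2-SVP in the gas phase.

We return to N6 and N3 once more. 50% into the stretch of the path in which the bonds change, the electronic energy at B3LYP-D3(BJ)/def2-SVP in the gas phase stands at 23.9 kcal/mol above the minimum at the reactant end of the path; N6-N3 is 1.94 Å long (bond order 0.46).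

The path goes on beyond the point at 50% of that stretch: the energy there is still 15.7 kcal/mol above the minimum at the product end of the path. The step as a whole carries a reaction energy of 8.2 kcal/mol between the minima at the two ends of the path, in electronic energy at B3LYP-D3(BJ)/def2-SVP in the gas phase.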